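Which bonds have to be made and broken when `COc1ccc([C@H:5]2[CH:6]=[CH:11][CH2:10][CH:7]=[CH:2]2)cc1>>COc1ccc(-[c:5]2[cH:6][cH:11][cH:10][cH:7][cH:2]2)cc1.[H][H]` runs from left to right?

As drawn, from left to right, this step is a loss of dihydrogen from a cyclohexa-1,4-diene to an arene.

The bond to be made is H5-H10, and the bonds to be broken are H5-C5 and C10-H10. Both hydrogens start on one six-membered carbon ring, and they end as a single molecule of dihydrogen. Atom C5 carries H5 and the aryl group, a benzene ring with a methoxy group para to the point of attachment. Atom C10 stands across the ring from C5 and is a methylene carbon, with H10 as one of its two hydrogens. Two links of two carbons join these atoms: C6 and C11 on one side, C2 and C7 on the other. C6-C11 and C7-C2 are the drawn double bonds of the reactant. C5-C6, C5-C2, C11-C10 and C10-C7 are single bonds in the reactant and gain double-bond character in the product, where the six ring carbons are drawn as an arene. The organic product is para-methoxybiphenyl, in which C10 bears one hydrogen and C5 bears the aryl group alone.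

A barrier is counted from the reactant at its lowest located minimum; all barriers rest on electronic energies from B3LYP-D3(BJ)/def2-SVP; every structure stays as optimised in the gas phase; a solvent model changes the energy alone. This step's barrier is 44.5 kcal/mol in a conductor-like polarizable continuum model of acetonitrile and 44.8 kcal/mol in the SMD (solvation model based on density) continuum model of acetonitrile, and the shift is +0.3 kcal/mol. Looking at all 117 counted steps of this class, the shift of the barrier has +0.3 kcal/mol as its median and +0.2 kcal/mol to +0.3 kcal/mol as the span of eight in ten; this step is one of the counted; it lies at the upper edge of that span. For a further step that belongs to this class, the barrier in the SMD model of acetonitrile is estimated as the one in the conductor-like model of acetonitrile plus 0.3 kcal/mol, in most cases within 0.1 kcal/mol, the span's greatest distance from the median; that margin is on the change of model alone. Put to this step, the rule gives 44.5 kcal/mol plus 0.3 kcal/mol, or 44.8 kcal/mol: to the tenth the barrier computed in the SMD model of acetonitrile; the barrier in the conductor-like model of acetonitrile, left as it is, lies 0.3 kcal/mol from the value computed in the SMD model of acetonitrile.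

How often such an estimate holds was counted on some computed cases of the class; for further cases it may hold less often.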